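A: The bonds to make and break: in `C1[N:4](Cc2c1cccc2)[C@@H](CC(C)C)C(O)=O.C(=C)[CH2:5][Br:2]>>C1c2c(cccc2)C[N+:4]1([C@H](C(O)=O)CC(C)C)[CH2:5]C=C.[Br-:2]` N4-C5 forms and C5-Br2 breaks.

B: What happens here is a substitution of halide by a tertiary amine.

A: In the product N4 bears four carbon substituents and a formal positive charge, and Br2 is a bromide anion. Two neutral molecules give two charged species.

B: What is open, then? How high is the saddle point, which kind of energy is being quoted, and from where is the count made?

A: The measure is gas-phase electronic energy, from the separate molecules, where nothing else is named. OrbMol v2 (a neural network potential) gave the geometries and energies.

B: Then give me the plain number for this step.

A: The computation shows a barrier of 23.2 kcal/mol, in electronic energy, above the separate molecules. The barrier is that of one initial conformer.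

B: And what comes beyond the bare electronic energy?

A: The next kind on hand is free energy, with its low modes treated after Grimme. In that treatment each vibration's entropy lies between that of a harmonic oscillator and that of a free rotor, the softer the vibration the closer to the rotor, while zero-point energy and enthalpy stay harmonic.

B: What does the saddle point of this step carry in those terms?

A: It carries a barrier of 38.6 kcal/mol, in free energy (298 K, 1 atm, Grimme's treatment of low modes), above the separate molecules. In free energy, the barrier from the separated molecules stands 15.4 kcal/mol above its value in electronic energy.

B: Two partners offer a second zero beside the isolated molecules. How far apart do the two zeros lie?

A: Counting from the complex of the two partners instead of the separate molecules puts 5.6 kcal/mol on the electronic barrier.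

B: What are the figures from that second zero, for each kind of energy?

A: For the saddle point of this step the count gives a barrier of 28.8 kcal/mol, in electronic energy, above the two partners' complex. Next to it stands a barrier of 32.0 kcal/mol, in free energy, above the complex of both partners. The potential was built to copy ωB97M-V/def2-TZVPD.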